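I start with the groups on the reacting atoms, as drawn for the methyl member: `CC[N-:2]/[N+:7](C)=[N:5]/C.C[CH:8]=[CH2:3]>>CC[N:2]1[N:7](C)[N:5](C)[CH2:3][C@@H:8]1C`. N2 carries an ethyl group and the formal negative charge. N7, in the middle, carries a methyl group and the formal positive charge. N5, at the other end, carries a methyl group too. The partner is `[CH2:3]=[CH:8]C`. Its C3 is a bare methylene end, and C8 carries a methyl group and a hydrogen. Two bonds form, N5-C3 and N2-C8. They close a five-membered ring of N2, N7, N5, C3 and C8.

Now the one change. The second member keeps the same dipole and takes the partner `[CH2:3]=[CH:8]C(=O)OC`. Methoxycarbonyl replaces methyl on C8. The group sits on an atom that gains a bond, and C3, its neighbour, gains the other one.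

What would that do? The forecaster reasoned that the dipole would be electron-rich, with its filled orbital meeting the empty orbital of the alkene. It reasoned that the methoxycarbonyl group should lower that empty orbital and that the methyl group should raise it. The forecaster judged that propene would be a poor partner for such a dipole. The forecaster expected the methoxycarbonyl member to have the lower barrier, and it guessed a size for the gap.

Energies first: unless something else is named, barriers are counted from the separated molecules and given in electronic energy, in the gas phase, at ωB97M-V/def2-TZVP//B3LYP-D3(BJ)/def2-SVP. On the order of the two members: the blind forecast that the methoxycarbonyl member would have the lower barrier holds: the barrier in electronic energy above the separated molecules at ωB97M-V/def2-TZVP//B3LYP-D3(BJ)/def2-SVP in the gas phase for the methyl member, 20.0 kcal/mol, is higher than that for the methoxycarbonyl member, 10.4 kcal/mol. In the calculation, the barrier in electronic energy above the separated molecules at ωB97M-V/def2-TZVP//B3LYP-D3(BJ)/def2-SVP in the gas phase of the methyl member lies 9.6 kcal/mol above that of the methoxycarbonyl member. The blind forecast of 5.0 kcal/mol for the gap by which the methoxycarbonyl member would lie below the other, both barriers taken in electronic energy above the separated molecules at ωB97M-V/def2-TZVP//B3LYP-D3(BJ)/def2-SVP in the gas phase, came out 4.6 kcal/mol too small.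

Now I go inside the transition states. The reacting atoms form a ring of five atoms in each, endo in each member, with the carbonyl s-cis in the methoxycarbonyl member. I fix my terms for bonds and atoms: by bond order is meant the Wiberg bond order in the IAO basis, by charge the IAO charge, at B3LYP-D3(BJ)/def2-SVP. My question is how N2-C8, on the carbon with the group, compares with N5-C3. At the transition state of the methyl member, N5-C3 and N2-C8 are about equally far along. At the transition state of the methoxycarbonyl member, N5-C3 is further along than N2-C8.

Now the two bonds as a pair: the mean share of their change in bond order that the two forming bonds have made at the transition state of the methoxycarbonyl member, 41%, and that at the transition state of the methyl member, 41%, are about the same. How evenly do they change? The synchronicity at the transition state of the methyl member, 0.99, is larger than that at the transition state of the methoxycarbonyl member, 0.69. And the place on the path? The transition state is central in both members. Where does the step end? The reaction energy in electronic energy between the separate, relaxed molecules of the two sides at ωB97M-V/def2-TZVP//B3LYP-D3(BJ)/def2-SVP in the gas phase for the methoxycarbonyl member, -32.1 kcal/mol, is higher than that for the methyl member, -36.7 kcal/mol.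

Now the charges on the reacting atoms, beginning at the atom with the group. The charge on C8 at the transition state of the methyl member, -0.12 e, is more positive than that at the transition state of the methoxycarbonyl member, -0.26 e. At the nitrogen that bonds to it, the charge on N2 at the transition state of the methoxycarbonyl member, -0.22 e, is more positive than that at the transition state of the methyl member, -0.26 e. On the methylene end, the charge on C3 at the transition state of the methoxycarbonyl member, -0.20 e, is more positive than that at the transition state of the methyl member, -0.28 e.

Does the barrier go along with the charge on C3 here?

In this pair the lower barrier in electronic energy above the separated molecules at ωB97M-V/def2-TZVP//B3LYP-D3(BJ)/def2-SVP in the gas phase goes with the less negative charge on C3 at the transition state.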